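The bonds I have to make in `c1ccc([N+:4](=[CH2:8])[O-:6])cc1.C[C:1]#[C:2]c1ccoc1>>C[C:1]1=[C:2](c2ccoc2)[CH2:8][N:4](c2ccccc2)[O:6]1` are C8-C2 and O6-C1. Nothing is drawn as breaking outright. C8-N4 drops to a single bond, and C2-C1 goes from a triple to a double bond. The step drawn here, read from left to right, is a 1,3-dipolar cycloaddition of a nitrone to an alkyne.

I read the partners one at a time. In `[CH2:8]=[N+:4]([O-:6])c1ccccc1`, C8 is a methylene end with a double bond to N4. N4 carries the phenyl ring and a formal positive charge. O6 sits on N4 and carries a formal negative charge. In `C[C:1]#[C:2]c1ccoc1`, C1 carries the methyl group and C2 carries the furan ring. C8 and O6 are the two ends of a three-atom unit, and C1 and C2 are the two ends of the triple bond. C8 meets C2 and O6 meets C1, so a ring closes. The product `C[C:1]1=[C:2](c2ccoc2)[CH2:8][N:4](c2ccccc2)[O:6]1` has a five-membered ring made of C1, C2, C8, N4 and O6. At the saddle point the reacting atoms form a ring of five atoms.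

Now I fix the structures. The saddle point and the minima on both sides were optimised at B3LYP-D3(BJ)/def2-SVP. Every other level is a single point on those geometries. I have four questions. How high is the barrier at the geometry's own level? What does each other level give for it? What reaction energy belongs to each level? How far does each barrier stand from the first one?

Unless something else is named, barriers are counted from the separated molecules and given in electronic energy, in the gas phase, at B3LYP-D3(BJ)/def2-SVP. I start with the geometry's own level, where the calculation gives a barrier of 6.6 kcal/mol in electronic energy above the separated molecules at B3LYP-D3(BJ)/def2-SVP in the gas phase. I take the single points one functional after another, and one basis set after another inside a functional. The first single point gives a barrier of 6.0 kcal/mol in electronic energy above the separated molecules at B3LYP-D3(BJ)/6-31G(d)//B3LYP-D3(BJ)/def2-SVP in the gas phase. Next comes a barrier of 9.0 kcal/mol in electronic energy above the separated molecules at M06-2X/6-31G(d)//B3LYP-D3(BJ)/def2-SVP in the gas phase. Then I write down a barrier of 11.9 kcal/mol in electronic energy above the separated molecules at ωB97X-D/6-311+G(d,p)//B3LYP-D3(BJ)/def2-SVP in the gas phase. The remaining single point carries a barrier of 13.5 kcal/mol in electronic energy above the separated molecules at ωB97X-D/def2-TZVP//B3LYP-D3(BJ)/def2-SVP in the gas phase.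

Now I look at the two ends of the path. What separates the two relaxed sides? I begin with a reaction energy of -54.0 kcal/mol in electronic energy between the separate, relaxed molecules of the two sides at B3LYP-D3(BJ)/def2-SVP in the gas phase. The first single point brings a reaction energy of -53.7 kcal/mol in electronic energy between the separate, relaxed molecules of the two sides at B3LYP-D3(BJ)/6-31G(d)//B3LYP-D3(BJ)/def2-SVP in the gas phase. Next comes a reaction energy of -57.3 kcal/mol in electronic energy between the separate, relaxed molecules of the two sides at M06-2X/6-31G(d)//B3LYP-D3(BJ)/def2-SVP in the gas phase. Then I write down a reaction energy of -52.1 kcal/mol in electronic energy between the separate, relaxed molecules of the two sides at ωB97X-D/6-311+G(d,p)//B3LYP-D3(BJ)/def2-SVP in the gas phase. The remaining single point carries a reaction energy of -51.8 kcal/mol in electronic energy between the separate, relaxed molecules of the two sides at ωB97X-D/def2-TZVP//B3LYP-D3(BJ)/def2-SVP in the gas phase.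

Back to the barriers. I set each one against the geometry's own level, keeping the same order. From B3LYP-D3(BJ)/def2-SVP to B3LYP-D3(BJ)/6-31G(d)//B3LYP-D3(BJ)/def2-SVP the barrier, counted from the separated molecules, moves by 0.6 kcal/mol: the two values count as about the same; both barriers are in electronic energy in the gas phase. I take the next level: from B3LYP-D3(BJ)/def2-SVP to M06-2X/6-31G(d)//B3LYP-D3(BJ)/def2-SVP the barrier, counted from the separated molecules, rises by 2.4 kcal/mol; both barriers are in electronic energy in the gas phase. On the next line of my notes, from B3LYP-D3(BJ)/def2-SVP to ωB97X-D/6-311+G(d,p)//B3LYP-D3(BJ)/def2-SVP the barrier, counted from the separated molecules, rises by 5.3 kcal/mol; both barriers are in electronic energy in the gas phase. To finish the comparison, from B3LYP-D3(BJ)/def2-SVP to ωB97X-D/def2-TZVP//B3LYP-D3(BJ)/def2-SVP the barrier, counted from the separated molecules, rises by 6.9 kcal/mol; both barriers are in electronic energy in the gas phase.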